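At the reactant end of the path there are two molecules on the page, and I read them the way I read any scheme, atom by atom. The step as drawn is `C/[N+:3]([O-:1])=[CH:7]/c1ccc(F)cc1.C[C:6]#[C:8]C=O>>C[N:3]1[O:1][C:6](C)=[C:8](C=O)[C@@H:7]1c1ccc(F)cc1`.

The step drawn here, read from left to right, is a 1,3-dipolar cycloaddition of a nitrone to an alkyne.

Take the nitrone. N3 carries a methyl group and the positive formal charge, O1 sits on N3 with the negative formal charge, and N3 is double-bonded to C7. C7 holds one hydrogen and the para-fluorophenyl ring. Now the alkyne. C6 and C8 share the triple bond, C6 carries a methyl group, and C8 carries the aldehyde group.

Comparing the two sides of the arrow, I count two new bonds: C7-C8 forms and O1-C6 forms. C7-N3 drops to a single bond, and C8-C6 goes from a triple bond to a double bond. The drawn product holds a five-membered ring of O1, N3, C7, C8 and C6, with a methyl group on N3, a methyl group on C6, the aldehyde group on C8 and the aryl ring on C7. C7 is drawn as a stereocentre there.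

What I want from the calculation is a height for this step and a place for its transition state on the way. First the terms: unless the sentence names something else, read every energy as electronic energy at B3LYP-D3(BJ)/def2-SVP in the gas phase and every barrier as measured from the complex of the two partners. For the bonds, the bond orders are of Wiberg's kind, in the IAO basis and the charges are IAO charges.

Both pairs end up bonded in the drawn ring, so the atoms to watch are C7 with C8 and O1 with C6. At 3% of the stretch of the path in which the bonds change, the electronic energy at B3LYP-D3(BJ)/def2-SVP in the gas phase is 9.5 kcal/mol above the complex of the two partners, with C7-C8 at 2.76 Å (bond order 0.04), O1-C6 at 2.38 Å (0.09).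

Next comes the number I care about when I plan a reaction. How high is the barrier? The climb comes out as a 19.3 kcal/mol barrier at B3LYP-D3(BJ)/def2-SVP in the gas phase, in electronic energy, above the complex of the two partners. Beside it stands a 19.1 kcal/mol barrier at ωB97M-V/def2-TZVP//B3LYP-D3(BJ)/def2-SVP in the gas phase, in electronic energy, above the complex of the two partners.

Where does the transition state lie? The transition state lies at 36% of the stretch of the path in which the bonds change. How far on are the two forming bonds at that transition state? At the transition state the two forming bonds stand, on average, at 33% of their change in bond order; under 40% counts as early and over 60% as late, so it is early; the per cent of the stretch measures something else, the place on the way. For this nitrone and this alkyne, along the path the bonds change in one stage.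

Back to C7 and C8, and to O1 and C6, now past the transition state. At 98% of the stretch of the path in which the bonds change, the electronic energy at B3LYP-D3(BJ)/def2-SVP in the gas phase is 24.1 kcal/mol below the complex of the two partners, with C7-C8 at 1.54 Å (bond order 0.94), O1-C6 at 1.38 Å (1.03).

The path goes on beyond the point at 98% of that stretch: the energy there is still 16.4 kcal/mol above the minimum at the product end of the path. The step comes to a -40.5 kcal/mol reaction energy at B3LYP-D3(BJ)/def2-SVP in the gas phase, in electronic energy, between the minima at the two ends of the path.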